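Begin at the reactant end of the path, before any bond has started to change. You have two molecules in front of you, and the step as drawn is `[BH3-:9][NH3+:8].COC[C:5](c1cccc(Cl)c1)=[O:4]>>[BH2:9][NH2:8].COC[C@H:5](c1cccc(Cl)c1)[OH:4]`. The step drawn here, read from left to right, is a transfer of two hydrogens from an amine borane to a carbonyl group.

Which molecule brings the hydrogens? That is ammonia borane, `[BH3-:9][NH3+:8]`. Its boron, B9, carries three hydrogens and a formal negative charge. Its nitrogen, N8, carries three hydrogens and a formal positive charge, and a single bond joins the two atoms. Of these six hydrogens, two take part in the step: H9 on B9 and H8 on N8. The other four stay where they are, two on boron and two on nitrogen.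

And what receives them? The ketone `COC[C:5](=[O:4])c1cccc(Cl)c1`. Look at its carbonyl carbon, C5. It has a double bond to O4, and it bears two groups: a methoxymethyl group, joined to C5 through its methylene carbon, and a phenyl ring with a chlorine at the meta position, joined directly to C5. The neighbours of C5 are therefore O4, a methylene carbon that bears the methoxy oxygen, and a ring carbon. O4 has no neighbour other than C5.

What has to happen to these atoms? Read across the arrow. H8 leaves N8, so H8-N8 breaks and H8-O4 forms. H9 leaves B9, so B9-H9 breaks and H9-C5 forms. That makes two bonds that form and two that break, in the same step, and C5-O4 drops to a single bond. The named atoms B9, N8, H8, H9, C5 and O4 are where all of this happens; every other atom keeps its neighbours.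

Where do you end up? On the right stand two molecules. One is `COC[C@@H:5]([OH:4])c1cccc(Cl)c1`, a secondary alcohol. Its carbon C5 now carries four different groups: the former H9, the hydroxyl group made of O4 and the former H8, the methoxymethyl group and the chlorinated phenyl ring, and the structure is drawn with one definite configuration at that carbon. The other is the aminoborane `[BH2:9][NH2:8]`, with two hydrogens on B9, two hydrogens on N8, and no formal charges as drawn.

How far a bond has come means the share that it has made of its change in Wiberg bond order between the path's two ends; energies are electronic, at B3LYP-D3(BJ)/def2-SVP, in the gas phase, counted from the complex of the two partners. 14.2 kcal/mol is the barrier, -12.4 kcal/mol the reaction energy. The saddle point in numbers: H8-O4 1.34 Å (bond order 0.31), H9-C5 1.40 Å (bond order 0.41), H8-N8 1.16 Å (bond order 0.58) and B9-H9 1.37 Å (bond order 0.51). On the mean the four forming and breaking bonds have come 39% of their way at the saddle point; the 97 steps of its class computed alike show a median of 38%, eight of ten between 35% and 41%: this step lies inside that span. Halved at the median of their reaction energies, -15.3 kcal/mol, these steps show a median of 38% at the saddle points of the more downhill half and of 39% in the other half: within a point of each other: in this class the two halves do not part; this step is of the less downhill half. The 87 classes computed alike, cut in three by their median reaction energies: in the most downhill third (-107.9 kcal/mol to -31.5 kcal/mol) the classes' saddle points lie at a median of 27%, in the middle third at 39%, in the third at the uphill end (-9.5 kcal/mol to +39.7 kcal/mol) at 51%; this step's class, at -15.3 kcal/mol, is of the middle third; for related steps textbooks know this direction, the more downhill the earlier the saddle point, as the Hammond postulate. Within 3 points of the median of this step's class: there lie eight of ten or more of its steps, and so much a next step of the class has to allow for.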